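On seeing `[c:1]1([O:6][C:9]([CH:3]=[CH2:4])(C)C)c(cc2C=C(CO[c:10]2[cH:8]1)c1ccc(cc1)O)/C=N/NC(NC)=S>>C1(CO[C:10]2[C@H:8]([CH2:4][CH:3]=[C:9](C)C)[C:1](=[O:6])C(/C=N/NC(NC)=S)=CC=2C=1)c1ccc(O)cc1`, the forecaster thought that the benzene ring would be given up in the product.

In kind, the step is a Claisen shift of an allyl aryl ether.

What do the structures themselves show? In the reactant, C9 bears two methyl groups and a vinyl group made of C3 and C4, and it is bound to O6 on C1. C8 is the ring carbon between C1 and C10, and it bears a hydrogen. C10 carries the oxygen of the second ring, and the other ring neighbour of C1 carries the imine group. Between reactant and product, C4-C8 forms and C9-O6 breaks. In the product, O6-C1 becomes double, C3-C9 turns into a double bond and C4-C3 turns into a single bond.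

How high should the barrier be? The forecaster reasoned that the lost ring would be the main expense. The two methyl groups on C9 should weaken the carbon-oxygen bond. They should also stabilise allyl cation character at that tertiary centre. The forecaster expected the ring oxygen on C10 to make C8 a better nucleophilic terminus. The imine group should make the aryloxy unit a somewhat better leaving fragment, and that should help a little.

What should the transition state look like? The forecaster pictured a dissociative structure. The tertiary centre should carry positive charge, and that should leave C9-O6 well broken. The forecaster argued that the tertiary end would keep the two fragments somewhat apart. C4-C8 should then be at an early stage.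

The energies and geometries come from OrbMol v2 (a neural network potential). Barriers count from the path's first minimum, as gas-phase electronic energy. In the calculation this step has a 31.4 kcal/mol barrier. The blind forecast of 30.0 kcal/mol for the barrier turned out 1.4 kcal/mol too low. The overall balance is a 5.7 kcal/mol reaction energy from one end of the path to the other. The path was followed from a single starting conformer.

What of the bonds next to the two that form and break? Wiberg bond orders were taken from GFN2-xTB. Within the ring, the saddle point shows C1-C8 with a bond order of 1.18 at the transition state and C8-C10 with a bond order of 1.25. The oxygen on C1 gives O6-C1 with a bond order of 1.48. The allyl unit has C3-C9 with a bond order of 1.41 and C4-C3 with a bond order of 1.49.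

And the carbon-oxygen bond that breaks? The optimised reactant has a C9-O6 length of 1.46 Å in the path's first minimum, and the saddle point has C9-O6 measuring 2.15 Å in the transition state. The forecast of 2.40 Å for C9-O6 ended up 0.25 Å too long.

The carbon-carbon bond that forms remains. The product has C4-C8 of length 1.57 Å at the end of the path, and the saddle point has C4-C8 of length 2.19 Å at the saddle. The guess of 2.45 Å for C4-C8 came out 0.26 Å too long. The potential was built to copy ωB97M-V with def2-TZVPD. A shift fitted to DFT on steps of this kind lowered the energy of the saddle point by three tenths of a kcal/mol.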